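Notes to self on one step, as drawn: `C[Si](C)(C)[c:5]1[cH:2][cH:3]oc(=O)[cH:9]1.Br[C:7]#[CH:1]>>C[Si](C)(C)[C:5]1=[CH:2][C@H:3]2OC(=O)[C@@H:9]1[C:7](Br)=[CH:1]2`.

The forecaster thought that the pyrone ring would act as the four-carbon unit and the alkyne as the two-carbon unit. As drawn, from left to right, this step is a Diels-Alder reaction of a 2-pyrone with an alkyne. Partner A is `C[Si](C)(C)[c:5]1[cH:2][cH:3]oc(=O)[cH:9]1`, which bears C2, C3, C5 and C9, and partner B is `[CH:1]#[C:7]Br`, which bears C1 and C7.

First, what the drawing gives. Partner A is a six-membered ring holding one oxygen. C3 is the ring carbon next to that oxygen, and C9 is the ring carbon next to the carbonyl. C5 carries the trimethylsilyl group and sits between C2 and C9. In partner B, C7 carries bromine and C1 carries only hydrogen. Two bonds form, C9-C7 and C3-C1. In the drawn product three bridges link C3 and C9: the ring oxygen with the carbonyl carbon, C2 with C5, and C1 with C7. C5-C2 is a double bond there, and so is C7-C1.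

Now the forecast, from the structures alone. The forecaster reasoned that the carbonyl would make partner A poor in electrons overall. It reasoned, mistakenly, that the ring oxygen would feed C3 and leave C9 the poorer end; in fact that oxygen feeds C9, and C3 is the poorer end. On partner B it expected bromine to pull density from C7 and its lone pairs to push density toward C1. With that mistaken polarity for partner A, matching rich to poor would pair C3 with C7 and C9 with C1. The forecaster concluded that the pairing as drawn would get only modest help from charge transfer and would behave close to a neutral process. The trimethylsilyl group on C5 should leave the barrier largely unchanged, the forecaster judged.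

On the barrier itself, the forecaster reasoned that alkynes would be poorer partners here than comparable alkenes. It reasoned that partner A would have to give up its ring delocalization. Both costs should push the barrier up.

For the geometry, the forecaster expected C3-C1 to be the shorter contact at the saddle point. Bromine on C7 and the carbonyl beside C9 should hold C9-C7 back, so that contact would stay the longer of the two. The forecaster pictured a central transition state.

Now the calculation, starting with the energy. The level is ωB97X-D/def2-SVP//B3LYP-D3(BJ)/def2-SVP in the gas phase and the energies are given in electronic energy, unless something else is named; a barrier is counted from the separated molecules. Across the step as drawn the calculation has a -51.5 kcal/mol reaction energy in electronic energy between the separate, relaxed molecules of the two sides at ωB97X-D/def2-SVP//B3LYP-D3(BJ)/def2-SVP in the gas phase. How high is the climb on the way there? It comes out as a 22.2 kcal/mol barrier in electronic energy above the separated molecules at ωB97X-D/def2-SVP//B3LYP-D3(BJ)/def2-SVP in the gas phase. The blind forecast of 25.0 kcal/mol for the barrier in electronic energy above the separated molecules at ωB97X-D/def2-SVP//B3LYP-D3(BJ)/def2-SVP in the gas phase lies 2.8 kcal/mol over the calculated value.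

What does the saddle point look like? The path runs in one stage. Along the path C3-C1 and C9-C7 change together. Take the contact at the carbonyl end of the ring. The optimised structure has a C9-C7 distance of 2.30 Å at the transition state. The forecast of 2.38 Å for C9-C7 is 0.08 Å longer than the calculated value and counts as a hit. Next, the contact at the oxygen end of the ring, where the structure has a C3-C1 distance of 2.25 Å. The forecast of 2.20 Å for C3-C1 is 0.05 Å shorter than the calculated value and counts as a hit. For scale, the two new bonds finish with a C9-C7 distance of 1.52 Å at the product end of the path and a C3-C1 distance of 1.52 Å.

Now the bonding at the saddle point. Bond orders are Wiberg bond orders in the IAO basis and charges are IAO charges, at B3LYP-D3(BJ)/def2-SVP. The two new bonds stand at a C9-C7 bond order of 0.29 at the transition state and a C3-C1 bond order of 0.31. Inside the ring of partner A the structure has a C5-C2 bond order of 1.41, a C9-C5 bond order of 1.41 and a C2-C3 bond order of 1.39. Partner B has a C7-C1 bond order of 2.47.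

How far have the new bonds come? For the contact at the carbonyl end, C9-C7 has covered 29% of the way to its product bond order. For the one at the oxygen end, C3-C1 has covered 31% of the way to its product bond order. On average the two forming bonds stand at 30% of their change in bond order. As for where the saddle point stands on the path, the blind forecast that the transition state would be central does not hold: the transition state is early.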